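I read the drawing before anything else. The reactant is `CC[C@H:1]1[O:5][C:4](=O)[C:9]1(C)C`. It holds a four-membered ring. C1 carries the ethyl group and one hydrogen. O5, the ring oxygen, sits beside it. O5 is joined to C4, the carbonyl carbon, and C4 also bears its own carbonyl oxygen. C4 is joined to C9. C9 carries two methyl groups and is joined back to C1.

The ring can come apart in two ways. I take them one at a time. The first is the loss of carbon dioxide: `CC[C@H:1]1[O:5][C:4](=O)[C:9]1(C)C>>CC[CH:1]=[C:9](C)C.O=[C:4]=[O:5]`. Here C9-C4 and C1-O5 break. C9-C1 rises to a double bond, and O5-C4 rises to a double bond. The fragments are the alkene `CCC=C(C)C` and carbon dioxide `O=C=O`.

The second is the loss of a ketene: `CC[C@H:1]1[O:5][C:4](=O)[C:9]1(C)C>>CC[CH:1]=[O:5].C[C:9](C)=[C:4]=O`. Here C9-C1 and O5-C4 break. C9-C4 rises to a double bond, and C1-O5 rises to a double bond. The fragments are the aldehyde `CCC=O` and the ketene `CC(C)=C=O`. Each of the four ring bonds breaks on one path and rises to a double bond on the other.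

What would a forecaster make of this fork from the structures alone? The forecaster expected that the loss of carbon dioxide path would have the lower barrier. The forecaster reasoned that carbon dioxide would be an extremely stable fragment. The forecaster argued that the substituents on C1 and C9 would support the new double bond there. The forecaster thought that the ketene would be a far less stable fragment. The forecaster reasoned that breaking O5-C4 would give up the stabilisation of the ester group with nothing to make up for it. The forecaster judged that a clear gap would separate the two barriers.

Now I need energies. The level is ωB97M-V/def2-TZVP//B3LYP-D3(BJ)/def2-SVP in the gas phase and the energies are given in electronic energy, unless something else is named; a barrier is counted from the reactant at its lowest located minimum. On the order of the two barriers, the blind forecast that the loss of carbon dioxide path would have the lower barrier holds: the barrier in electronic energy above the reactant at its lowest located minimum at ωB97M-V/def2-TZVP//B3LYP-D3(BJ)/def2-SVP in the gas phase on the loss of a ketene path, 61.3 kcal/mol, is higher than that on the loss of carbon dioxide path, 40.6 kcal/mol. The blind forecast of 11.0 kcal/mol for the gap by which the loss of carbon dioxide path would lie below the other, both barriers taken in electronic energy above the reactant at its lowest located minimum at ωB97M-V/def2-TZVP//B3LYP-D3(BJ)/def2-SVP in the gas phase, came out 9.7 kcal/mol too small.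

I turn to the transition states. I want to know how far each breaking bond has come. The bond orders are of Wiberg's kind, in the IAO basis, at B3LYP-D3(BJ)/def2-SVP. I begin with the loss of carbon dioxide. C9-C4 has made 40% of its change in bond order at the transition state of the loss of carbon dioxide path. C1-O5 has made 79% of its change in bond order. At the transition state of the loss of carbon dioxide path, C1-O5 is further along than C9-C4.

I cross to the loss of a ketene. C9-C1 has made 71% of its change in bond order at the transition state of the loss of a ketene path, and O5-C4 has made 60% of its change in bond order.

Time to commit on the fork. The loss of carbon dioxide path is favoured over the loss of a ketene path, of the paths computed, and the barrier in electronic energy above the reactant at its lowest located minimum at ωB97M-V/def2-TZVP//B3LYP-D3(BJ)/def2-SVP in the gas phase of the loss of a ketene path lies 20.7 kcal/mol above that of the loss of carbon dioxide path.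

What sets the two transition states apart? I ask where each one stands on its path. The transition state of the loss of carbon dioxide path is central, while the transition state of the loss of a ketene path is late.

How far have the breaking bonds come on average? The mean share of their change in bond order that the two breaking bonds have made at the transition state of the loss of a ketene path, 65%, is larger than that at the transition state of the loss of carbon dioxide path, 59%.

How evenly do the two bonds move on each path? The synchronicity at the transition state of the loss of a ketene path, 0.92, is larger than that at the transition state of the loss of carbon dioxide path, 0.67.

What do the two sides of each reaction look like once the fragments are apart? The reaction energy in electronic energy between the separate, relaxed molecules of the two sides at ωB97M-V/def2-TZVP//B3LYP-D3(BJ)/def2-SVP in the gas phase on the loss of carbon dioxide path, -6.5 kcal/mol, is lower than that on the loss of a ketene path, 35.8 kcal/mol.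

One last comparison remains for the two barriers. The barrier in electronic energy above the reactant at its lowest located minimum at B3LYP-D3(BJ)/def2-SVP in the gas phase on the loss of carbon dioxide path, 35.7 kcal/mol, is lower than that on the loss of a ketene path, 56.0 kcal/mol.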